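The forecaster thought at once of a hydrogen hopping from one end of a three-carbon unit to the other. Let us put the structures on the board and read them ourselves. The reactant is `[H]/N=[CH:2]/[C:8](O)=[CH:7]\N` and the product is `N=[C:2]=[C:8](O)[CH2:7]N`. In the reactant H2 is bonded to C2, the carbon that carries the imine nitrogen. In the product the former H2 is bonded to C7, the carbon that carries the amino group. C8, with its hydroxyl group, stands between the two carbons. C2-H2 breaks and C7-H2 forms. As drawn, C8-C2 rises to a double bond and C8-C7 drops to a single bond. The reacting atoms C2, C8, C7 and H2 form a ring of four atoms at the transition state.

Now the forecaster's argument. The forecaster reasoned that a ring this small would give the migrating hydrogen poor orbital overlap, and that the barrier should therefore be very high. It reasoned that the amino group pushes electron density through the carbon chain into the imine, so the reactant should be well stabilised. The forecaster pictured the cumulated product as having given up that conjugation and expected it to lie well above the reactant. The forecaster inferred that the transition state should be late. The bond from C2 to H2 should then be considerably stretched, and the bond from C7 to H2 should be comparatively well formed. The forecaster argued that C7 would accept H2 with some proton character, and that this should take a little off the barrier. It thought the change of hybridisation at C2 would help in the same sense. Even so, the forecaster expected the barrier to stay very high.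

The energies are electronic energies at B3LYP-D3/TZVP in the gas phase, each side as the set optimised it: the energies and the saddle point come from the RGD1 data set, which assigned the saddle point to this reaction with a trained classifier and reports no path followed from it at a DFT level. Ours are the bond orders (Wiberg, IAO basis) and the IAO charges, at B3LYP-D3(BJ)/def2-SVP on the set's geometries.

We take the geometry of the four-membered ring before anything else. For the new bond, the optimised saddle point has C7-H2 measuring 1.54 Å at the transition state. On that distance, the forecast of 1.32 Å for C7-H2 came out 0.22 Å too short. The bond being given up comes next, and here we find C2-H2 measuring 1.39 Å. The forecast of 1.62 Å for C2-H2 came out 0.23 Å too long.

How far has each bond changed in this one picture? The bond orders show C7-H2 with a bond order of 0.39 and C2-H2 with a bond order of 0.46. Put as shares, C7-H2 stands at 42% of its change in bond order, and C2-H2 stands at 50% of its change in bond order. The carbon skeleton has C8-C2 with a bond order of 1.51 and C8-C7 with a bond order of 1.12. Averaging over the two bonds to hydrogen, the two forming and breaking bonds have made 46% of their change in bond order on average. As to where the saddle point stands between the two sides, the blind forecast that the transition state would be late does not hold: this is a central transition state.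

That leaves the energies. Between reactant and product the calculation gives a 17.4 kcal/mol reaction energy. For the way back there is a reverse barrier of 55.0 kcal/mol above the product. In the forward direction we write on the board a 72.4 kcal/mol barrier above the reactant. Against this height, the blind forecast of 86.0 kcal/mol for the barrier came out 13.6 kcal/mol too high.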